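How high is the barrier of the step `COC(OC)[C:10]1=[C:6](c2ccccc2)[O:9][C:4](=[O:8])[C:5]1=[O:2]>>COC(OC)[C:10]([C:6](c1ccccc1)=[O:9])=[C:5]=[O:2].[C-:4]#[O+:8]`, and is there one number for it?

Let us take the drawing first. The ring has five members: O9, C4, C5, C10 and C6. A phenyl group sits on C6, and a dimethoxymethyl group sits on its neighbour C10, with a double bond between those two carbons. C4 and C5 stand side by side, each a carbonyl carbon, with O8 on C4 and O2 on C5. O9 closes the ring between C6 and C4. The bonds that break are O9-C4 and C4-C5, the two ring bonds of C4, so C4 leaves with O8. The step drawn here, read from left to right, is a loss of carbon monoxide from a furan-2,3-dione to an alpha-oxoketene. In the ketene product, O9-C6 rises to a double bond, C5-C10 rises to a double bond, and C10-C6 drops to a single bond.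

The forecaster reasoned that the C4-C5 bond between two adjacent carbonyl carbons should be weak. It expected a thermally accessible climb for two bonds breaking at once without strong nucleophilic help. The forecaster argued that the lost bonds should be repaid by the triple bond of the departing molecule, the new ketene and a conjugated aryl ketone. It expected the ring to give up its destabilizing dicarbonyl arrangement as well. It guessed that the step should end close to thermoneutral and slightly downhill.

Now we need a convention. Barriers are counted from the reactant at its lowest located minimum; unless something else is named they are given in electronic energy, in the gas phase, at ωB97M-V/def2-TZVP//B3LYP-D3(BJ)/def2-SVP. The calculation finds a barrier of 31.2 kcal/mol in electronic energy above the reactant at its lowest located minimum at ωB97M-V/def2-TZVP//B3LYP-D3(BJ)/def2-SVP in the gas phase. The blind forecast of 32.0 kcal/mol for the barrier in electronic energy above the reactant at its lowest located minimum at ωB97M-V/def2-TZVP//B3LYP-D3(BJ)/def2-SVP in the gas phase was 0.8 kcal/mol too high, which counts as a hit.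

Your second question starts with the zero. The minimum at the reactant end of the path is a starting point of its own. The same saddle point has a barrier of 30.5 kcal/mol in electronic energy above the minimum at the reactant end of the path at ωB97M-V/def2-TZVP//B3LYP-D3(BJ)/def2-SVP in the gas phase.

Next, hold the geometries fixed and vary the level of theory. On the geometries optimised at B3LYP-D3(BJ)/def2-SVP, the saddle point's and those of the minima on both sides, the barrier in electronic energy above the reactant at its lowest located minimum in the gas phase comes to 33.3 kcal/mol at B3LYP-D3(BJ)/def2-SVP, 31.4 kcal/mol at B3LYP-D3(BJ)/6-31G(d), 30.7 kcal/mol at M06-2X/6-311+G(d,p), 36.9 kcal/mol at PBE0-D3(BJ)/def2-TZVP and 31.2 kcal/mol at ωB97M-V/def2-TZVP. Set against the geometry's own level, in electronic energy in the gas phase, the change from B3LYP-D3(BJ)/def2-SVP to B3LYP-D3(BJ)/6-31G(d)//B3LYP-D3(BJ)/def2-SVP lowers the barrier, counted from the reactant at its lowest located minimum, by 1.8 kcal/mol, and in electronic energy in the gas phase, the change from B3LYP-D3(BJ)/def2-SVP to M06-2X/6-311+G(d,p)//B3LYP-D3(BJ)/def2-SVP lowers the barrier, counted from the reactant at its lowest located minimum, by 2.5 kcal/mol. In electronic energy in the gas phase, the change from B3LYP-D3(BJ)/def2-SVP to PBE0-D3(BJ)/def2-TZVP//B3LYP-D3(BJ)/def2-SVP raises the barrier, counted from the reactant at its lowest located minimum, by 3.7 kcal/mol.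

Continuum solvent comes last. Going from the gas phase to a conductor-like polarizable continuum model of toluene at B3LYP-D3(BJ)/def2-SVP, in electronic energy, raises the barrier, counted from the reactant at its lowest located minimum, by 1.4 kcal/mol, and going from the gas phase to the SMD (solvation model based on density) continuum model of toluene at B3LYP-D3(BJ)/def2-SVP, in electronic energy, raises the barrier, counted from the reactant at its lowest located minimum, by 2.3 kcal/mol. Going from the gas phase to a conductor-like polarizable continuum model of acetonitrile at B3LYP-D3(BJ)/def2-SVP, in electronic energy, raises the barrier, counted from the reactant at its lowest located minimum, by 2.5 kcal/mol, and going from the gas phase to the SMD (solvation model based on density) continuum model of acetonitrile at B3LYP-D3(BJ)/def2-SVP, in electronic energy, raises the barrier, counted from the reactant at its lowest located minimum, by 3.5 kcal/mol.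

That leaves the place where the step leads. The path ends with a 12.3 kcal/mol reaction energy in electronic energy between the minima at the two ends of the path at ωB97M-V/def2-TZVP//B3LYP-D3(BJ)/def2-SVP in the gas phase. The geometry's own level gives a 19.2 kcal/mol reaction energy in electronic energy between the minima at the two ends of the path at B3LYP-D3(BJ)/def2-SVP in the gas phase. Full separation gives a 15.2 kcal/mol reaction energy in electronic energy between the separate, relaxed molecules of the two sides at ωB97M-V/def2-TZVP//B3LYP-D3(BJ)/def2-SVP in the gas phase. The blind forecast of -3.0 kcal/mol for the reaction energy in electronic energy between the separate, relaxed molecules of the two sides at ωB97M-V/def2-TZVP//B3LYP-D3(BJ)/def2-SVP in the gas phase was 18.2 kcal/mol too low.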